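Student: In this step, do both new ring bonds form in one go?

Tutor: Which of the two new bonds is really taking shape at the saddle point? Start from the drawing: `O=[C:6]=[C:3](F)F.CCOC(=O)C[C:2]#[CH:8]>>CCOC(=O)C[C:2]1=[CH:8][C:6](=O)[C:3]1(F)F`. The step drawn here, read from left to right, is a [2+2] cycloaddition of a ketene with an alkyne to a cyclobutenone. Partner A is `O=[C:6]=[C:3](F)F`, which bears C3 and C6, and partner B is `[CH:8]#[C:2]CC(=O)OCC`, which bears C2 and C8.

Two bonds form. C3-C2 joins the carbon bearing two fluorines to the alkyne carbon that carries the side chain with the ester group. C6-C8 joins the carbon bearing the oxygen to the alkyne carbon that bears hydrogen. The product is a four-membered ring. C3-C6, a double bond in partner A, drops to a single bond. C8-C2 is a triple bond in partner B and a double bond in the product.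

Now the open questions. How far apart are the reacting carbons at the saddle point? The optimised structure has lengths of 2.76 Å for C3-C2 and 1.96 Å for C6-C8 at the transition state. Which bond moves in the motion across it? That motion has a single imaginary frequency of 347i cm-1, and of the stretching of the two forming bonds in the imaginary mode, C6-C8 makes up 96%.

How far has each bond come? By bond order is meant the Wiberg bond order in the IAO basis, by charge the IAO charge, at B3LYP-D3(BJ)/def2-SVP. In the calculation, the bond order of C6-C8 at the transition state, 0.35, is larger than that of C3-C2, 0.08. C6-C8 has made 34% of its change in bond order at the transition state, and C3-C2 has made 8% of its change in bond order. Along the path C6-C8 changes before C3-C2. The path runs in two stages through a single transition state, with no minimum between them. Where on the path does the saddle point lie? The transition state is early.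

Now the energies. Unless something else is named, an energy here is an electronic energy with zero-point energy at ωB97X-D/def2-TZVP on geometries from B3LYP-D3(BJ)/def2-SVP in the gas phase and a barrier is counted from the complex of the two partners. Which pairing of frontier orbitals lies closer? The gap from the HOMO of partner B to the LUMO of partner A at B3LYP-D3(BJ)/def2-SVP, 4.7 eV, is smaller than the gap from the HOMO of partner A to the LUMO of partner B at B3LYP-D3(BJ)/def2-SVP, 6.7 eV. What does it take to bend each partner into shape? The electronic distortion energy of partner A at B3LYP-D3(BJ)/def2-SVP in the gas phase, 14.5 kcal/mol, is larger than that of partner B, 3.7 kcal/mol.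

How high is the climb? The calculation gives a barrier of 10.4 kcal/mol in electronic energy with zero-point energy above the complex of the two partners at ωB97X-D/def2-TZVP//B3LYP-D3(BJ)/def2-SVP in the gas phase. And where does the step end? The path closes with a reaction energy that comes to -67.4 kcal/mol in electronic energy with zero-point energy between the minima at the two ends of the path at ωB97X-D/def2-TZVP//B3LYP-D3(BJ)/def2-SVP in the gas phase.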